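I start with the bonds that have to change in `C[C:1](c1ccoc1)=[O+:2][BH3-:5]>>C[C@H:1](c1ccoc1)[O:2][BH2:5]`: H5-C1 has to form, and B5-H5 has to break. The step drawn here, read from left to right, is a hydride shift from boron to carbon in the Lewis adduct of a borane and a carbonyl compound.

I take the left side now. C1 carries a methyl group and a five-membered ring, and it is double-bonded to O2. O2 carries the positive formal charge. B5 is bonded to O2, carries the negative formal charge and holds three hydrogens, H5 among them. The two formal charges cancel, so the molecule is neutral overall.

I take the right side next. The former H5 sits on C1. C1-O2 drops to a single bond. C1 now holds four different groups: the former H5, O2, the methyl group and the ring. B5 is still bonded to O2 and holds two hydrogens. Neither O2 nor B5 carries a formal charge here.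

I count neighbours to be sure. C1 has three on the left and four on the right. B5 has four on the left and three on the right. So H5 is the one atom that changes partners. Nothing comes in from outside, and nothing goes away. The ring has four carbons and one oxygen, and it is drawn alike on both sides.

That is all the drawing gives me. I need the conventions before I touch a number. Unless something else is named, an energy here is an electronic energy at B3LYP-D3(BJ)/def2-SVP in the gas phase, and a barrier is counted from the minimum at the reactant end of the path. Bond orders are Wiberg bond orders in the IAO basis.

H5-C1 and B5-H5 are the two bonds I watch. At 2% of the stretch of the path in which the bonds change the electronic energy at B3LYP-D3(BJ)/def2-SVP in the gas phase is 16.5 kcal/mol above the minimum at the reactant end of the path, with H5-C1 at 2.09 Å (bond order 0.05), B5-H5 at 1.24 Å (0.88).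

Where does the transition state lie? The transition state comes at 10% of the stretch of the path in which the bonds change.

How high is the barrier? The calculation has a barrier of 16.7 kcal/mol in electronic energy above the minimum at the reactant end of the path at B3LYP-D3(BJ)/def2-SVP in the gas phase. Right beside it stands a barrier of 14.2 kcal/mol in electronic energy above the minimum at the reactant end of the path at ωB97M-V/def2-TZVP//B3LYP-D3(BJ)/def2-SVP in the gas phase.

How far have the two bonds changed at the transition state? The two forming and breaking bonds have made 11% of their change in bond order at the transition state, on average: by that measure (under 40% early, over 60% late) it is early; where it lies on the way, in per cent of the stretch, is another measure. The path runs in one stage.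

I go back to H5-C1 and B5-H5 and read them again. At 99% of the stretch of the path in which the bonds change the electronic energy at B3LYP-D3(BJ)/def2-SVP in the gas phase is 4.6 kcal/mol below the minimum at the reactant end of the path, with H5-C1 at 1.12 Å (bond order 0.86), B5-H5 at 2.02 Å (0.04). The point at 99% of that stretch is not the path's end: its energy stands 22.5 kcal/mol above the minimum at the product end of the path. The calculation gives a reaction energy in electronic energy between the minima at the two ends of the path at B3LYP-D3(BJ)/def2-SVP in the gas phase that comes to -27.1 kcal/mol.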